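Let us put the step on the board: `C/[CH:9]=[CH:3]/[CH2:7][O:6]/[CH:5]=[CH:4]\c1ccccc1F>>C[C@H:9]([CH:3]=[CH2:7])[C@H:4](c1ccccc1F)[CH:5]=[O:6]`. C9 carries a methyl group, C4 carries an ortho-fluorophenyl group, and O6 links C5 to C7. Reading across the arrow, C4-C9 forms and O6-C7 breaks. C5-O6 rises to a double bond and C7-C3 rises to a double bond. C4-C5 drops to a single bond and C3-C9 drops to a single bond. As drawn, from left to right, this step is a Claisen-type [3,3]-sigmatropic rearrangement of an allyl vinyl or allyl aryl ether, sulfide or amine. At the transition state the six atoms of the reacting ring lie as a boat.

What would one expect from the structures alone? The forecaster reasoned that C4 would turn toward tetrahedral and that part of the aryl conjugation would be lost. The aryl group should then do little to lower the barrier. The methyl group on C9 was expected to assist the carbon-oxygen cleavage slightly. The forecaster assumed that a boat would bring the two chains into an eclipsed arrangement. It reasoned that the extra repulsion would cost energy relative to a chair. The forecaster judged that trading a carbon-oxygen single bond and a carbon-carbon double bond for a carbon-carbon single bond and a carbon-oxygen double bond should be strongly favourable. Losing the aryl conjugation with the enol ether double bond should take a little of that back.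

Now we need a convention. Unless something else is named, barriers are counted from the reactant at its lowest located minimum and given in electronic energy, in the gas phase, at ωB97M-V/def2-TZVP//B3LYP-D3(BJ)/def2-SVP.

The climb to the saddle point is a barrier that comes to 33.3 kcal/mol above the reactant at its lowest located minimum, in electronic energy at ωB97M-V/def2-TZVP//B3LYP-D3(BJ)/def2-SVP in the gas phase. The blind forecast of 34.0 kcal/mol for the barrier in electronic energy above the reactant at its lowest located minimum at ωB97M-V/def2-TZVP//B3LYP-D3(BJ)/def2-SVP in the gas phase lies 0.7 kcal/mol over the calculated value and counts as a hit.

Let us walk through the kinds of energy. Zero-point energy brings us to a barrier that comes to 31.7 kcal/mol above the reactant at its lowest located minimum, in electronic energy with zero-point energy at ωB97M-V/def2-TZVP//B3LYP-D3(BJ)/def2-SVP in the gas phase. Enthalpy gives a barrier that comes to 31.3 kcal/mol above the reactant at its lowest located minimum, in enthalpy at ωB97M-V/def2-TZVP//B3LYP-D3(BJ)/def2-SVP in the gas phase. Free energy then comes in with a barrier that comes to 33.6 kcal/mol above the reactant at its lowest located minimum, in free energy (harmonic, 1 atm) at ωB97M-V/def2-TZVP//B3LYP-D3(BJ)/def2-SVP in the gas phase.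

The treatment after Grimme gives each vibration an entropy between that of a harmonic oscillator and that of a free rotor, closer to the rotor the softer the vibration, while zero-point energy and enthalpy stay harmonic. With that treatment we have a barrier that comes to 32.8 kcal/mol above the reactant at its lowest located minimum, in free energy (low modes after Grimme, 1 atm) at ωB97M-V/def2-TZVP//B3LYP-D3(BJ)/def2-SVP in the gas phase. For the standard state, we write down a barrier that comes to 33.6 kcal/mol above the reactant at its lowest located minimum, in free energy (harmonic, 1 M) at ωB97M-V/def2-TZVP//B3LYP-D3(BJ)/def2-SVP in the gas phase and a barrier that comes to 32.8 kcal/mol above the reactant at its lowest located minimum, in free energy (low modes after Grimme, 1 M) at ωB97M-V/def2-TZVP//B3LYP-D3(BJ)/def2-SVP in the gas phase.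

Where does the count start? The minimum at the reactant end of the path is a starting point of its own, and from there we have a barrier that comes to 31.7 kcal/mol above the minimum at the reactant end of the path, in electronic energy at ωB97M-V/def2-TZVP//B3LYP-D3(BJ)/def2-SVP in the gas phase.

Now, where does the step lead? The path ends with a reaction energy of -13.5 kcal/mol between the minima at the two ends of the path, in electronic energy at ωB97M-V/def2-TZVP//B3LYP-D3(BJ)/def2-SVP in the gas phase. The same two minima show a reaction energy of -10.9 kcal/mol between the minima at the two ends of the path, in electronic energy at B3LYP-D3(BJ)/def2-SVP in the gas phase. We also note a reaction energy of -14.3 kcal/mol between the reactant and the product, each at its lowest located minimum, in electronic energy at ωB97M-V/def2-TZVP//B3LYP-D3(BJ)/def2-SVP in the gas phase. The blind forecast of -14.0 kcal/mol for the reaction energy in electronic energy between the reactant and the product, each at its lowest located minimum at ωB97M-V/def2-TZVP//B3LYP-D3(BJ)/def2-SVP in the gas phase lies 0.3 kcal/mol over the calculated value and counts as a hit.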